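Reactant end of the path, nothing touched yet, the whole step in one line: `C[C@@H:2]1[C:3](C2OCCO2)=[CH:8][CH2:6][S:4]1(=O)=O>>C/[CH:2]=[C:3](\C1OCCO1)[CH:8]=[CH2:6].O=[S:4]=O`. The step drawn here, read from left to right, is a cheletropic loss of sulfur dioxide from a 3-sulfolene to a diene.

Reading the left side atom by atom. The reactant is a five-membered ring of four carbons and one sulfur. Going round it: S4, C2, C3, C8, C6, and back to S4. S4 is a sulfone sulfur with two oxo oxygens on it, and those oxygens stay with it throughout. The ring's one carbon-carbon double bond runs between C3 and C8. C2 and C6 are the two carbons bonded to sulfur, and neither belongs to that double bond.

Now what sits on the reacting atoms. C2 is a stereocentre, drawn with a defined configuration, and bears a methyl group and one hydrogen. C6 is a plain methylene with two hydrogens. C3, next to C2, bears a dioxolane ring, attached through the acetal carbon, the one between that ring's two oxygens. C8, next to C6, bears one hydrogen. The two carbons on sulfur are thus unlike as drawn: one carries a substituent, the other carries none, and the neighbour of the substituted one carries the dioxolane ring.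

The bond changes, read off both sides. C2-S4 breaks. C6-S4 breaks. These are the two bonds lost, and both run to S4. C2-C3 rises to a double bond, C8-C6 rises to a double bond, and C3-C8 drops to a single bond. No bond appears between atoms that were apart in the reactant: the three carbon-carbon bonds that change are all present on the left side already.

What stands on the right. The ring has opened and S4 has left, and C2, C3, C8 and C6 form an open chain of four carbons, a diene. C6 is now a terminal methylene. C2 carries the methyl group and one hydrogen and has stopped being a stereocentre, and the double bond C2-C3 is drawn with a defined geometry. C3 keeps the dioxolane ring at an inner position of the diene. Sulfur dioxide is S4 with its two oxygens, bonded to no carbon.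

At B3LYP-D3(BJ)/def2-SVP in the gas phase: electronic energies, counted from the minimum at the reactant end of the path; a bond's progress is the share made of its change in Wiberg bond order between the path's two ends. 17.9 kcal/mol up to the saddle point, -0.2 kcal/mol from end to end of the path. At the saddle point C2-S4 measures 2.36 Å (bond order 0.31) and C6-S4 measures 2.29 Å (bond order 0.36). On the mean the two breaking bonds have come 55% of their way at the saddle point; the 408 steps of its class computed alike show a median of 54%, eight of ten between 50% and 58%: this step lies inside that span. Cut in two at their median reaction energy, +1.1 kcal/mol, these steps stand so: the half with the lower reaction energies has its saddle points at a median of 54%, the other half at 55%: within a point of each other: in this class the two halves do not part; this step is of the half with the lower reaction energies. Three classes computed alike, in the order of their median reaction energies, each with that median and with the median of how far the bonds have come at its saddle points: 78 steps of the kind a Diels-Alder reaction with an alkyne as the dienophile: -54.9 kcal/mol, 29%; 614 steps of the kind a hetero-Diels-Alder reaction of a diene with a heterodienophile: -15.4 kcal/mol, 43%; this step's own class, 408 steps: +1.1 kcal/mol, 54%. Eight of ten or more of the steps of this step's class keep within 4 points of its median; allow for as much on a next step of the class. With the geometries unchanged, a better level, ωB97M-V/def2-TZVP, gives this step a barrier of 32.7 kcal/mol and a reaction energy of +12.8 kcal/mol. In electronic energy the step is therefore uphill, not downhill. At ωB97M-V/def2-TZVP the median reaction energy for this step's class would be about +14 kcal/mol in place of +1.1 kcal/mol.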